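The bonds to make and to break can be read off the drawing: `N#C[C:1]1=[CH:8][CH:4]=[CH:3]C1.N#C[C:9]#[C:6]C#N>>N#C[C@@:1]12C[C@@H:3]([CH:4]=[CH:8]1)[C:6](C#N)=[C:9]2C#N`. As drawn, from left to right, this step is a Diels-Alder reaction with an alkyne as the dienophile. Two bonds have to be made, C1-C9 and C3-C6, and no bond has to be broken outright. Everything else is a change of bond order among atoms that stay joined. The diene `N#C[C:1]1=[CH:8][CH:4]=[CH:3]C1` is a five-membered carbon ring. Going round it, C1 is double-bonded to C8, C8 is singly bonded to C4, C4 is double-bonded to C3, and an unlabelled methylene carbon links C3 back to C1. C1 carries a cyano group, while C8, C4 and C3 each carry one hydrogen. The two ends of the diene are C1 and C3: one bears a cyano group, the other a hydrogen. The alkyne `N#C[C:9]#[C:6]C#N` has two triply bonded carbons, C9 and C6, and each of them carries a cyano group. As C1-C9 and C3-C6 form, C1-C8 drops to a single bond, and so does C4-C3. C8-C4 rises to a double bond, and C9-C6 goes from a triple bond to a double bond. The product `N#C[C@@:1]12C[C@@H:3]([CH:4]=[CH:8]1)[C:6](C#N)=[C:9]2C#N` has a new six-membered ring of C1, C9, C6, C3, C4 and C8, and the methylene carbon now bridges C1 and C3. C1 bears its cyano group and no hydrogen, C3 keeps its hydrogen, and C9 and C6 each keep their cyano group on the new double bond. Geometries from B3LYP-D3(BJ)/def2-SVP; on them electronic energies in the gas phase, barriers from the separated molecules. Between B3LYP-D3(BJ)/def2-SVP and B3LYP-D3(BJ)/def2-TZVP this step's barrier moves by +2.4 kcal/mol: from 12.3 kcal/mol to 14.7 kcal/mol. Of its class 78 steps are computed alike: for them that move has a median of +2.5 kcal/mol, and eight of ten lie between +1.6 kcal/mol and +3.1 kcal/mol: this step lies inside that span. A next step of this class computed alike: its barrier at B3LYP-D3(BJ)/def2-SVP plus the class's median, give or take 0.9 kcal/mol, is what to expect at B3LYP-D3(BJ)/def2-TZVP: it held in eight of ten or more of these steps. Held against this step: the sum, 14.8 kcal/mol, lies 0.1 kcal/mol from the barrier at B3LYP-D3(BJ)/def2-TZVP, 14.7 kcal/mol: inside the allowance.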